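Bonds to make and break in `N[C:9](=O)[NH:8][C:5](O)=[CH2:2]>>[H]/[N:8]=[C:5](\O)[CH2:2][C:9](N)=O`: C9-C2 has to form and N8-C9 has to break. Steps of two public data sets, computed anew, with the same pattern of forming, breaking and order-changing bonds between the same elements make up its class.

The reactant is an open chain with no ring as drawn. C9 carries a carbonyl oxygen and an amino group, and its second nitrogen is N8, so C9 is the carbon of a urea unit. N8 bears one hydrogen and links C9 to C5. C5 carries a hydroxyl group and is double-bonded to C2, a terminal methylene carbon with two hydrogens, so that end of the chain is an enol with a nitrogen on its substituted carbon.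

N8 and C2 are both neighbours of C5, and C9 starts out on N8. The step carries C9, with its oxygen and its amino group, from N8 over to C2. Two further bonds change as drawn: N8-C5 rises to a double bond and C5-C2 drops to a single bond. Reactant and product are isomers, and no hydrogen changes its atom: the hydroxyl group stays on C5, the amino group stays on C9, and N8 keeps its one hydrogen. At the saddle point, the reacting atoms C9, N8, C5 and C2 form a ring of four atoms.

New in the product, again an open chain, is the carbon-carbon link between C2 and C9: C2 is now a methylene carbon between C5 and C9, and C9 is an amide carbon with one nitrogen. N8 is now an imine-type nitrogen, bonded to C5 alone.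

Gas phase, electronic energies, barriers from the minimum at the reactant end of the path; the geometries come from B3LYP-D3(BJ)/def2-SVP. At B3LYP/def2-SVP this step's barrier is 57.9 kcal/mol, at B3LYP-D3(BJ)/def2-SVP 58.1 kcal/mol: a move by +0.2 kcal/mol. Of its class 196 steps are computed alike: for them that move has a median of -0.1 kcal/mol, and eight of ten lie between -1.3 kcal/mol and +0.7 kcal/mol: this step lies inside that span. The class's median move, -0.1 kcal/mol, is small: what counts on a next step of this class computed alike is the allowance: the barrier at B3LYP/def2-SVP with the median added came within 1.2 kcal/mol of the barrier at B3LYP-D3(BJ)/def2-SVP in eight of ten or more of these steps. This step's own sum, 57.8 kcal/mol, misses its barrier at B3LYP-D3(BJ)/def2-SVP by 0.3 kcal/mol: within the allowance; taken as it is, the barrier at B3LYP/def2-SVP misses that at B3LYP-D3(BJ)/def2-SVP by 0.2 kcal/mol; this step is itself among the 196 steps counted.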